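`c1ccccc1CCCC(=O)C1[C@H:5]([C:7](=[O:1])[N:4]2[CH2:2]CC[C@H:3]2C#N)[CH2:6]CC=1`

The part that moves is C7-N4, the bond from the carbonyl carbon to the nitrogen of a pyrrolidine ring. That nitrogen is bonded to C2, a ring methylene, and to C3, the ring carbon with the cyano group. On the other side of the carbonyl sits C5, a member of a cyclopentene ring, and the alkene carbon beside it holds a ketone chain ending in a phenyl ring.

`c1ccccc1CCCC(=O)C1[C@H:5]([C:7](=[O:1])[N:4]2[CH2:2]CC[C@H:3]2C#N)[CH2:6]CC=1`

The motion is a rotation around the carbon-nitrogen bond in a tertiary amide. O1 is the carbonyl oxygen on C7. Both energies and geometries were produced by a neural network potential named OrbMol v2.

The forecast came first, from a forecaster given the drawing, the type of step and a note on the start, and no number. It read the start as the crowded, cis-like form of a prolyl amide, with branched C5 facing cyano-bearing C3, and the end as the usual trans-like form, with C5 beside the less hindered C2. It placed the end somewhat lower, as the clash between two branched carbons eased and the hydrogen on C3, made acidic by the nitrile, touched O1 weakly, but it kept the gain modest because the nitrile dipole came nearer the carbonyl oxygen with nothing in the gas phase to screen it. For the barrier it began from a plain tertiary amide in vacuum and then came down, as the nitrile weakened the donation of the nitrogen lone pair into the carbonyl. The strained, slightly raised start helped further, and the five-membered ring let nitrogen pyramidalize easily at the saddle. There it also saw conjugation lost, and it took C7-N4 to stretch to a near-single-bond length.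

Gas-phase electronic energy is meant, counted from the starting minimum, where nothing else is named. The computation shows a climb of 15.0 kcal/mol in electronic energy to the saddle point. The barrier is that of one starting conformer. The same step carries a barrier of 14.7 kcal/mol in free energy (298 K, one atmosphere, low modes treated after Grimme). The forecast of 15.5 kcal/mol for the barrier in electronic energy proved 0.5 kcal/mol too high. Only one of the two paths over the top was computed.

The second minimum sits 7.6 kcal/mol above the first in electronic energy. That leaves a barrier of 7.4 kcal/mol in electronic energy for the way back. In free energy at 298 K the end lies at 7.4 kcal/mol against the start. For the end minus the start in electronic energy the forecast stood at -0.8 kcal/mol, 8.4 kcal/mol too low.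

The side of O1 is held by C2 at the outset and by C3 at the finish. The dihedral angle O1-C7-N4-C2 goes from about 5° through 69° at the top to about 175°. The torsion O1-C7-N4-C3 reads -55° at the top, against about -170° at the outset and about 0° at the finish. At the top C2 and C3 straddle the carbonyl plane and lean toward O1. The total of the bond angles around N4 reads about 335° at the top, against 360° at the outset and 360° at the finish. C7-O1 measures 1.21 Å at the top, against 1.22 Å at the outset and 1.22 Å at the finish. C7-C5 turns as well on the way. The torsion angle N4-C7-C5-C6 moves from about 75° through 33° at the top to about -10°. C7-N4 is 1.37 Å at the outset, 1.44 Å at the top and 1.36 Å at the finish. The guess of 1.44 Å for the axis at the transition state met the computed value. OrbMol v2 approximates ωB97M-V with def2-TZVPD.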